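Three bonds have to be made or broken in `CC(C)C[C:2]1=[C:7](C)[CH2:8][CH:1]=[CH:6][CH2:5]1>>CC(C)C[c:2]1[c:7](C)[cH:8][cH:1][cH:6][cH:5]1.[H][H]`: H5-C5 and C8-H8 break, and H5-H8 forms.

As drawn, from left to right, this step is a loss of dihydrogen from a cyclohexa-1,4-diene to an arene.

What is the reactant? It is `C[C:7]1=[C:2](CC(C)C)[CH2:5][CH:6]=[CH:1][CH2:8]1`, a six-membered carbon ring with two double bonds as drawn, C2-C7 and C1-C6. The remaining ring atoms, C5 and C8, are its two methylene carbons; each carries two hydrogens, and one on each is named here, H5 on C5 and H8 on C8.

Where do the two reacting carbons stand? C5 and C8 lie opposite each other in the ring. C5 is bonded to C2 and C6, and C8 to C7 and C1, so the two named hydrogens start on carbons with no direct bond between them.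

What do the neighbours of those carbons carry? C2 bears an isobutyl group and C7 a methyl group, while C1 and C6 each bear a hydrogen.

What is new at the end? The ring of `C[c:7]1[cH:8][cH:1][cH:6][cH:5][c:2]1CC(C)C` is an arene ring, in which C5 and C8 each bear one hydrogen. H8 and H5 leave bonded to each other as `[H][H]`.

On geometries from B3LYP-D3(BJ)/def2-SVP throughout: electronic energies in the gas phase, with barriers from the reactant at its lowest located minimum.

+0.4 kcal/mol: by so much this step's barrier moves from B3LYP-D3(BJ)/def2-SVP, 45.3 kcal/mol, to B3LYP-D3(BJ)/def2-TZVP, 45.7 kcal/mol.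

Over 100 steps of the class, computed alike, that change has a median of +0.4 kcal/mol; its middle eight tenths run from +0.2 kcal/mol to +0.6 kcal/mol: this step lies inside that span.

For a next step computed alike expect the barrier at B3LYP-D3(BJ)/def2-TZVP within 0.2 kcal/mol of its barrier at B3LYP-D3(BJ)/def2-SVP plus the class's median: of the steps counted, eight of ten or more bear that out.

Taken as it is, this step's barrier at B3LYP-D3(BJ)/def2-SVP misses the one at B3LYP-D3(BJ)/def2-TZVP by 0.4 kcal/mol; once the median is added the distance is 0.0 kcal/mol (the sum: 45.7 kcal/mol): within the allowance.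

This step is one of the 100 steps counted.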